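Question: how high is the barrier of the step `Fc1cccc([C:6]2=[CH:3][C@@H:5]([SiH3:1])[CH:8]=[CH:7]2)c1>>Fc1cccc([C:6]2=[CH:7][C@H:8]([SiH3:1])[CH:5]=[CH:3]2)c1`, and by how much does that number differ from level to level?

Answer: in the reactant, C5 carries the silyl group and one hydrogen. Its ring neighbours are C3, double-bonded to C6, and C8, double-bonded to C7. C6 bears the fluorophenyl group and is bonded to both C3 and C7, so a five-membered carbon ring closes there. In the product, the silyl group stands on C8, the neighbouring ring atom of C5, and C8 keeps one hydrogen. Si1-C5 breaks and Si1-C8 forms. In the ring, C5-C3 rises to a double bond and C7-C6 rises to a double bond, while C8-C7 drops to a single bond and C6-C3 drops to a single bond. As drawn, from left to right, this step is a [1,5]-sigmatropic shift of a silyl group around a cyclopentadiene ring. The two sides of this step are mirror images of one molecule, which a drawing without stereo marks does not show: the step is degenerate.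

The saddle point and the minima on both sides were optimised at B3LYP-D3(BJ)/def2-SVP, and every other level here is a single point on those structures. What is open can be put as three questions. How high is the saddle point at the level of the geometry? What do the two single points give? How far does each of them differ from that reference?

Unless something else is named, barriers are counted from the reactant at its lowest located minimum and given in electronic energy, in the gas phase, at B3LYP-D3(BJ)/def2-SVP. The calculation assigns the step a barrier of 14.3 kcal/mol at B3LYP-D3(BJ)/def2-SVP in the gas phase, in electronic energy, above the reactant at its lowest located minimum. The single point that changes the basis set yields a barrier of 14.2 kcal/mol at B3LYP-D3(BJ)/def2-TZVP//B3LYP-D3(BJ)/def2-SVP in the gas phase, in electronic energy, above the reactant at its lowest located minimum. The remaining single point comes to a barrier of 11.9 kcal/mol at PBE0-D3(BJ)/def2-SVP//B3LYP-D3(BJ)/def2-SVP in the gas phase, in electronic energy, above the reactant at its lowest located minimum.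

Now the two ends of the path. The level of the geometry has a 0.0 kcal/mol reaction energy at B3LYP-D3(BJ)/def2-SVP in the gas phase, in electronic energy, between the reactant and the product, each at its lowest located minimum. The single point with the other basis set has a 0.0 kcal/mol reaction energy at B3LYP-D3(BJ)/def2-TZVP//B3LYP-D3(BJ)/def2-SVP in the gas phase, in electronic energy, between the reactant and the product, each at its lowest located minimum. The remaining single point has a 0.0 kcal/mol reaction energy at PBE0-D3(BJ)/def2-SVP//B3LYP-D3(BJ)/def2-SVP in the gas phase, in electronic energy, between the reactant and the product, each at its lowest located minimum.

Last come the barrier shifts, in the same order of levels. With B3LYP-D3(BJ)/def2-SVP as the reference, B3LYP-D3(BJ)/def2-TZVP//B3LYP-D3(BJ)/def2-SVP moves the barrier, counted from the reactant at its lowest located minimum, by no more than 0.1 kcal/mol, in electronic energy in the gas phase: the two values count as about the same. With B3LYP-D3(BJ)/def2-SVP as the reference, PBE0-D3(BJ)/def2-SVP//B3LYP-D3(BJ)/def2-SVP gives a barrier, counted from the reactant at its lowest located minimum, that is 2.4 kcal/mol lower, in electronic energy in the gas phase.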